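Start with the drawing and nothing else: `[C-:4]#[O+:7].C[N:1](N)[C:6](=O)O>>C[N:1](N)[C:4](=[O:7])[C:6](=O)O`. N1 carries a methyl group and an amino group, and its third bond goes to C6. C6 bears a doubly bonded oxygen and a hydroxyl group. The other molecule is carbon monoxide, with the formal negative charge on C4 and the formal positive charge on O7. On the right-hand side C4 stands between N1 and C6, so the small molecule has entered the bond that joined those two atoms. What has to change? C6-C4 forms, N1-C4 forms and N1-C6 breaks, all in the same step. C4-O7 is drawn triple on the left and double on the right, and C4 carries a doubly bonded O7 in the product. At the saddle point N1, C4 and C6 form a ring of three atoms, and C4-O7 lies outside it.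

That saddle point and the minima on both sides were optimised at B3LYP-D3(BJ)/def2-SVP, in gas phase. Three other levels are single points on those geometries: B3LYP/def2-SVP, M06-2X/def2-TZVP and ωB97M-V/def2-TZVP. Two things remain open. What does this step cost? And how far does that number depend on the level that is used?

An energy means nothing until its terms are fixed. Barriers are counted from the separated molecules; unless something else is named they are given in electronic energy, in the gas phase, at B3LYP-D3(BJ)/def2-SVP. How high is the saddle point at the level of its own geometry? The calculation gives a barrier in electronic energy above the separated molecules at B3LYP-D3(BJ)/def2-SVP in the gas phase that comes to 55.8 kcal/mol.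

Is that number tied to one level? On those geometries the next level comes out with a barrier in electronic energy above the separated molecules at B3LYP/def2-SVP//B3LYP-D3(BJ)/def2-SVP in the gas phase that comes to 59.1 kcal/mol. What is the shift? Set against B3LYP-D3(BJ)/def2-SVP, B3LYP/def2-SVP//B3LYP-D3(BJ)/def2-SVP raises the barrier, counted from the separated molecules, by 3.3 kcal/mol, both in electronic energy in the gas phase.

Two levels remain, and each has to be asked the same questions. The next of them arrives at a barrier in electronic energy above the separated molecules at M06-2X/def2-TZVP//B3LYP-D3(BJ)/def2-SVP in the gas phase that comes to 63.7 kcal/mol. How far does this stand from the geometry's own level? Set against B3LYP-D3(BJ)/def2-SVP, M06-2X/def2-TZVP//B3LYP-D3(BJ)/def2-SVP raises the barrier, counted from the separated molecules, by 7.9 kcal/mol, both in electronic energy in the gas phase.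

And the last level? On those same geometries the calculation yields a barrier in electronic energy above the separated molecules at ωB97M-V/def2-TZVP//B3LYP-D3(BJ)/def2-SVP in the gas phase that comes to 63.6 kcal/mol. What is its shift? Set against B3LYP-D3(BJ)/def2-SVP, ωB97M-V/def2-TZVP//B3LYP-D3(BJ)/def2-SVP raises the barrier, counted from the separated molecules, by 7.9 kcal/mol, both in electronic energy in the gas phase.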